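`FC(F)(F)c1ccc([N:4]=[N+:3]=[N-:7])cc1.c1cc([C:6]#[CH:9])co1`

Two bonds have to be made in this step, N4-C6 and N7-C9, and you can read both off the drawing: `FC(F)(F)c1ccc([N:4]=[N+:3]=[N-:7])cc1.c1cc([C:6]#[CH:9])co1>>FC(F)(F)c1ccc(-[n:4]2[n:3][n:7][cH:9][c:6]2-c2ccoc2)cc1`. Take the azide, `[N-:7]=[N+:3]=[N:4]c1ccc(C(F)(F)F)cc1`. N4 carries the benzene ring, with the trifluoromethyl group at the opposite corner of that ring. N3 is the middle nitrogen and bears the formal plus charge, and N7 is the terminal nitrogen with the formal minus charge. Now take the alkyne, `[CH:9]#[C:6]c1ccoc1`. C6 carries the furan ring, and C9 is the terminal carbon with its hydrogen. C6 and C9 share the triple bond as drawn. So you are joining N4 to C6 and N7 to C9, the two ends of one molecule to the two ends of the other. No atom leaves either molecule, and the hydrogen on C9 stays where it is. The product, `FC(F)(F)c1ccc(-[n:4]2[n:3][n:7][cH:9][c:6]2-c2ccoc2)cc1`, carries a new five-membered ring. Go round that ring and you meet N4, N3, N7, C9 and C6 in turn. The benzene ring now stands on N4 and the furan ring on C6, and N4 and C6 are neighbours in the ring.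

The step drawn here, read from left to right, is a 1,3-dipolar cycloaddition of an azide to an alkyne.

N4-C6 and N7-C9 are the two bonds to watch. You need two conventions for the walk along the path. By bond order is meant the Wiberg bond order in the IAO basis, by charge the IAO charge. Unless something else is named, barriers are counted from the complex of the two partners and given in electronic energy, in the gas phase, at B3LYP-D3(BJ)/def2-SVP.

Keep your eye on N4 and C6, and on N7 and C9. 1% of the way along the stretch of the path in which the bonds change, the electronic energy at B3LYP-D3(BJ)/def2-SVP in the gas phase lies 16.0 kcal/mol above the complex of the two partners; N4-C6 measures 2.56 Å (bond order 0.06), N7-C9 measures 2.44 Å (0.08).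

Where does the transition state lie? The transition state is reached at 27% of the stretch of the path in which the bonds change.

How high is the barrier you have to cross there? The calculation gives a 22.8 kcal/mol barrier above the complex of the two partners, in electronic energy at B3LYP-D3(BJ)/def2-SVP in the gas phase. Beside it stands a 26.8 kcal/mol barrier above the complex of the two partners, in electronic energy at ωB97M-V/def2-TZVP//B3LYP-D3(BJ)/def2-SVP in the gas phase.

Do the two new bonds change together or one after the other? Along the path N7-C9 changes before N4-C6.

How far have the two forming bonds come at the transition state? Early or late is judged here by the bond orders: on average the two forming bonds have come 22% of their way at the transition state (early under 40%, late over 60%), which makes it early; the place on the way, in per cent of the stretch, is a second measure.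

Now look at N4-C6 and N7-C9 once more. 27% of the way along the stretch of the path in which the bonds change, the electronic energy at B3LYP-D3(BJ)/def2-SVP in the gas phase lies 22.8 kcal/mol above the complex of the two partners; N4-C6 measures 2.34 Å (bond order 0.20), N7-C9 measures 2.05 Å (0.37). The point at 27% of that stretch is not the path's end: its energy stands 82.0 kcal/mol above the minimum at the product end of the path. The step as a whole has a reaction energy that comes to -59.2 kcal/mol between the minima at the two ends of the path, in electronic energy at B3LYP-D3(BJ)/def2-SVP in the gas phase.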